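What happens in `FC(F)[C:2]([O:7][CH2:9][CH:1]=[CH2:8])=[S:5]>>FC(F)[C:2](=[O:7])[S:5][CH2:8][CH:1]=[CH2:9]`, and what barrier does the calculation give for it? S5-C8 forms and O7-C9 breaks. As drawn, from left to right, this step is a concerted [3,3] rearrangement of an O-allylic thiono compound to the S-allylic thiolo compound. In the reactant, C2 carries a difluoromethyl group, a double bond to S5 and a single bond to O7. O7 bears the allyl chain: C9 is the methylene bound to O7, C1 is the middle carbon with one hydrogen, and C8 is the terminal methylene, joined to C1 by a double bond. At the saddle point S5, C2, O7, C9, C1 and C8 form a ring of six atoms, a chair. In the product, C2-O7 rises to a double bond and S5-C2 drops to a single bond. S5 now bears the allyl chain through C8: C1-C8 drops to a single bond and C9-C1 rises to a double bond, with C9 as the new terminal methylene. Both barriers are electronic energies in the gas phase, counted from the reactant at its lowest located minimum, on geometries from B3LYP-D3(BJ)/def2-SVP. At M06-2X/def2-TZVP this step's barrier is 31.7 kcal/mol, at ωB97M-V/def2-TZVP 30.7 kcal/mol: a move by -1.0 kcal/mol. That move has a median of -1.1 kcal/mol in its class (201 steps computed alike) and runs from -1.5 kcal/mol to -0.6 kcal/mol in eight of ten: this step lies inside that span. For a next step computed alike expect the barrier at ωB97M-V/def2-TZVP within 0.5 kcal/mol of its barrier at M06-2X/def2-TZVP plus the class's median: in the class itself that held for eight of ten or more of the steps. With nothing added this step's barriers at M06-2X/def2-TZVP and at ωB97M-V/def2-TZVP lie 1.0 kcal/mol apart; adding the median gives 30.6 kcal/mol and leaves 0.1 kcal/mol: within the allowance. This step is one of the 201 steps counted.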